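`[H]/N=[C:4](/C)[N@@H+:7](C)[O-:6]`

Two bonds change here, and I start from them. C4-O6 forms. N7-C4 breaks. Which other reactions change the same two bonds, and what can they tell me about this one?

I look at the drawings before going there. The reactant is `[H]/N=[C:4](/C)[N@@H+:7](C)[O-:6]`. C4 carries an imine nitrogen by a double bond, a methyl group, and N7. N7 bears a formal positive charge, a hydrogen, a methyl group and O6. O6 bears the formal negative charge and is bonded to N7 alone. The product is `[H]/N=[C:4](/C)[O:6][NH:7]C`. Now O6 sits between C4 and N7, and the formal charges are gone. The bond between N7 and O6 is drawn single on both sides. So C4 moves from one end of that bond to the other, and the reacting atoms C4, O6 and N7 form a ring of three atoms at the transition state.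

Now the neighbours. What makes them one class?

The class is defined by the bonds that form and break (C4-O6 forms, and N7-C4 breaks), by one reactant molecule and by the RGD1 data set, computed anew at B3LYP-D3(BJ)/def2-SVP; nothing else is shared by rule. The numbers of the class are counted over the 47 reactions of this class from the RGD1 data set that we have computed anew, each with a path of our own that joins its two ends.

I take geometry next. How long is the breaking bond at those saddle points? Across them I find a median N7-C4 length of 1.59 Å at the transition states of the class, with a 90th-percentile N7-C4 length of 1.99 Å. For the forming bond I have only the upper end of the spread, a 90th-percentile C4-O6 length of 2.05 Å.

What does that say for my case? For the forming bond, the class card's estimate of 1.71 Å for C4-O6 at the transition state, made without this reaction, came out 0.01 Å too short. For the breaking bond, the class card's estimate of 1.59 Å for N7-C4 at the transition state, made without this reaction, came out exactly right. The optimised saddle point of this reaction itself has C4-O6 at 1.72 Å and N7-C4 at 1.59 Å at the transition state. On where it lies along the path, the transition state is early.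

The lengths are done. I turn to energies, and I fix the convention once: barriers are counted from the minimum at the reactant end of the path; unless something else is named they are given in electronic energy, in the gas phase, at ωB97M-V/def2-TZVP//B3LYP-D3(BJ)/def2-SVP.

How high do the neighbours climb? My anchor is a median barrier of the class of 27.2 kcal/mol in electronic energy above the minimum at the reactant end of the path. The upper end of the spread is a 90th-percentile barrier of the class of 35.3 kcal/mol. The other side of the hill is described by a median reaction energy of the class of -24.0 kcal/mol in electronic energy.

The median is not this reaction's barrier. How does the card serve as a number for this reaction? Here the class card's estimate of 27.5 kcal/mol for the barrier in electronic energy above the minimum at the reactant end of the path at ωB97M-V/def2-TZVP//B3LYP-D3(BJ)/def2-SVP in the gas phase, made without this reaction, came out 9.6 kcal/mol too high. How reliable is such a card when tested on its own set? That test yields a mean absolute error of 8.0 kcal/mol for the card's own estimate of the barrier in electronic energy (the median of the other members), each member left out in turn.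

Last come the values for this reaction's own path. From end to end the calculation finds a reaction energy of -26.6 kcal/mol in electronic energy between the minima at the two ends of the path at ωB97M-V/def2-TZVP//B3LYP-D3(BJ)/def2-SVP in the gas phase. The climb to the three-atom ring comes out as a barrier of 17.9 kcal/mol in electronic energy above the minimum at the reactant end of the path at ωB97M-V/def2-TZVP//B3LYP-D3(BJ)/def2-SVP in the gas phase.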